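In `Br/[CH:4]=[CH:6]/[CH:2]=[CH2:5].CCC(=O)/[CH:7]=[CH:1]\C>>CCC(=O)[C@H:7]1[CH2:5][CH:2]=[CH:6][C@H:4](Br)[C@H:1]1C`, bromine stands on C4, at one end of the four-carbon chain of `[CH2:5]=[CH:2]/[CH:6]=[CH:4]/Br`, and C5 at the other end is a methylene end. In `C/[CH:1]=[CH:7]\C(=O)CC`, the propanoyl group stands on C7 and a methyl group on C1, the two carbons of its double bond. C5-C7 and C4-C1 are the new bonds, so a six-membered ring closes in `CCC(=O)[C@H:7]1[CH2:5][CH:2]=[CH:6][C@H:4](Br)[C@H:1]1C`, where C4, C1 and C7 stand in a row and bear bromine, methyl and propanoyl. C5-C2 drops to a single bond, C6-C4 drops to a single bond, C7-C1 drops to a single bond, and C2-C6 rises to a double bond. The step drawn here, read from left to right, is a Diels-Alder reaction.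

At the saddle point the reacting atoms form a ring of six atoms, and the transition state is exo. The saddle point and the minima on both sides were optimised at B3LYP-D3(BJ)/def2-SVP, and every other level is a single point on those geometries. How high is the barrier, and how far does the number differ from level to level? Here the level is B3LYP-D3(BJ)/def2-SVP in the gas phase, energies are told in electronic energy and a barrier is measured from the separated molecules, save where something else is named. The calculation finds a barrier of 14.9 kcal/mol at B3LYP-D3(BJ)/def2-SVP in the gas phase, in electronic energy, above the separated molecules. The single points open with a barrier of 27.2 kcal/mol at B3LYP/def2-SVP//B3LYP-D3(BJ)/def2-SVP in the gas phase, in electronic energy, above the separated molecules. Next comes a barrier of 17.8 kcal/mol at B3LYP-D3(BJ)/def2-TZVP//B3LYP-D3(BJ)/def2-SVP in the gas phase, in electronic energy, above the separated molecules. A change of functional brings a barrier of 19.7 kcal/mol at M06-2X/def2-TZVP//B3LYP-D3(BJ)/def2-SVP in the gas phase, in electronic energy, above the separated molecules. The final pair consists of a barrier of 13.6 kcal/mol at PBE0-D3(BJ)/def2-SVP//B3LYP-D3(BJ)/def2-SVP in the gas phase, in electronic energy, above the separated molecules and a barrier of 15.4 kcal/mol at PBE0-D3(BJ)/def2-TZVP//B3LYP-D3(BJ)/def2-SVP in the gas phase, in electronic energy, above the separated molecules.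

Now the reaction energies, level by level in the same order. The step carries a reaction energy of -46.8 kcal/mol at B3LYP-D3(BJ)/def2-SVP in the gas phase, in electronic energy, between the separate, relaxed molecules of the two sides. The single points open here with a reaction energy of -35.5 kcal/mol at B3LYP/def2-SVP//B3LYP-D3(BJ)/def2-SVP in the gas phase, in electronic energy, between the separate, relaxed molecules of the two sides. Next stands a reaction energy of -40.2 kcal/mol at B3LYP-D3(BJ)/def2-TZVP//B3LYP-D3(BJ)/def2-SVP in the gas phase, in electronic energy, between the separate, relaxed molecules of the two sides. Then comes a reaction energy of -46.6 kcal/mol at M06-2X/def2-TZVP//B3LYP-D3(BJ)/def2-SVP in the gas phase, in electronic energy, between the separate, relaxed molecules of the two sides. The final pair consists of a reaction energy of -56.2 kcal/mol at PBE0-D3(BJ)/def2-SVP//B3LYP-D3(BJ)/def2-SVP in the gas phase, in electronic energy, between the separate, relaxed molecules of the two sides and a reaction energy of -50.7 kcal/mol at PBE0-D3(BJ)/def2-TZVP//B3LYP-D3(BJ)/def2-SVP in the gas phase, in electronic energy, between the separate, relaxed molecules of the two sides.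

What separates each single point from the level of the geometry, barrier by barrier? For the first of them, going from B3LYP-D3(BJ)/def2-SVP to B3LYP/def2-SVP//B3LYP-D3(BJ)/def2-SVP, in electronic energy in the gas phase, raises the barrier, counted from the separated molecules, by 12.3 kcal/mol. For the second, going from B3LYP-D3(BJ)/def2-SVP to B3LYP-D3(BJ)/def2-TZVP//B3LYP-D3(BJ)/def2-SVP, in electronic energy in the gas phase, raises the barrier, counted from the separated molecules, by 2.9 kcal/mol. For the third, going from B3LYP-D3(BJ)/def2-SVP to M06-2X/def2-TZVP//B3LYP-D3(BJ)/def2-SVP, in electronic energy in the gas phase, raises the barrier, counted from the separated molecules, by 4.8 kcal/mol. For the fourth, going from B3LYP-D3(BJ)/def2-SVP to PBE0-D3(BJ)/def2-SVP//B3LYP-D3(BJ)/def2-SVP, in electronic energy in the gas phase, lowers the barrier, counted from the separated molecules, by 1.3 kcal/mol. For the fifth, going from B3LYP-D3(BJ)/def2-SVP to PBE0-D3(BJ)/def2-TZVP//B3LYP-D3(BJ)/def2-SVP, in electronic energy in the gas phase, moves the barrier, counted from the separated molecules, by 0.5 kcal/mol: the two values count as about the same.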